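`C[Si](C)(C)O/[CH:3]=[CH:2]\[CH2:1][O:8][C:6](C(F)(F)F)=[NH:9]`

Look at the reacting atoms as drawn. C3 bears a trimethylsilyloxy group and is double-bonded to C2, while C1 is a methylene carbon joined to C2 and to O8. C6 carries the trifluoromethyl group, a single bond to O8 and a double bond to N9. The whole reaction is `C[Si](C)(C)O/[CH:3]=[CH:2]\[CH2:1][O:8][C:6](C(F)(F)F)=[NH:9]>>C[Si](C)(C)O[C@H:3]([CH:2]=[CH2:1])[NH:9][C:6](C(F)(F)F)=[O:8]`. The step drawn here, read from left to right, is a [3,3]-sigmatropic rearrangement of an allylic imidate to an amide (the Overman type). Reading both sides, N9-C3 forms and O8-C1 breaks. C6-O8 rises to a double bond and N9-C6 drops to a single bond. On the carbon chain, C2-C3 drops to a single bond and C1-C2 rises to a double bond.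

The calculation finds a saddle point at which the reacting atoms form a ring of six atoms, in a chair. That saddle point and the minima on both sides were optimised at B3LYP-D3(BJ)/def2-SVP, and each other level here is a single point on those geometries. How high is the climb to the saddle point, and how far does the number differ from level to level? What does the reaction energy come to at each?

Unless something else is named, an energy here is an electronic energy at B3LYP-D3(BJ)/def2-SVP in the gas phase and a barrier is counted from the reactant at its lowest located minimum. For this step the calculation gives a barrier that comes to 24.1 kcal/mol above the reactant at its lowest located minimum, in electronic energy at B3LYP-D3(BJ)/def2-SVP in the gas phase. The step also carries a reaction energy that comes to -21.8 kcal/mol between the reactant and the product, each at its lowest located minimum, in electronic energy at B3LYP-D3(BJ)/def2-SVP in the gas phase.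

Now take the single points, one functional after another. The first of them shows a barrier that comes to 33.0 kcal/mol above the reactant at its lowest located minimum, in electronic energy at M06-2X/6-31G(d)//B3LYP-D3(BJ)/def2-SVP in the gas phase. From reactant to product there is a reaction energy that comes to -19.0 kcal/mol between the reactant and the product, each at its lowest located minimum, in electronic energy at M06-2X/6-31G(d)//B3LYP-D3(BJ)/def2-SVP in the gas phase. Going from B3LYP-D3(BJ)/def2-SVP to M06-2X/6-31G(d)//B3LYP-D3(BJ)/def2-SVP, in electronic energy in the gas phase, raises the barrier, counted from the reactant at its lowest located minimum, by 8.9 kcal/mol.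

Keep that functional and change the basis set, and the saddle point stands at a barrier that comes to 34.0 kcal/mol above the reactant at its lowest located minimum, in electronic energy at M06-2X/def2-TZVP//B3LYP-D3(BJ)/def2-SVP in the gas phase. The two ends of the step are separated by a reaction energy that comes to -17.1 kcal/mol between the reactant and the product, each at its lowest located minimum, in electronic energy at M06-2X/def2-TZVP//B3LYP-D3(BJ)/def2-SVP in the gas phase. Going from B3LYP-D3(BJ)/def2-SVP to M06-2X/def2-TZVP//B3LYP-D3(BJ)/def2-SVP, in electronic energy in the gas phase, raises the barrier, counted from the reactant at its lowest located minimum, by 9.9 kcal/mol.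

The next pair shares a functional and differs in basis set, and the first of the two has a barrier that comes to 31.5 kcal/mol above the reactant at its lowest located minimum, in electronic energy at ωB97X-D/def2-SVP//B3LYP-D3(BJ)/def2-SVP in the gas phase, along with a reaction energy that comes to -22.4 kcal/mol between the reactant and the product, each at its lowest located minimum, in electronic energy at ωB97X-D/def2-SVP//B3LYP-D3(BJ)/def2-SVP in the gas phase. Going from B3LYP-D3(BJ)/def2-SVP to ωB97X-D/def2-SVP//B3LYP-D3(BJ)/def2-SVP, in electronic energy in the gas phase, raises the barrier, counted from the reactant at its lowest located minimum, by 7.4 kcal/mol. Its partner has a barrier that comes to 29.6 kcal/mol above the reactant at its lowest located minimum, in electronic energy at ωB97X-D/6-311+G(d,p)//B3LYP-D3(BJ)/def2-SVP in the gas phase, along with a reaction energy that comes to -20.7 kcal/mol between the reactant and the product, each at its lowest located minimum, in electronic energy at ωB97X-D/6-311+G(d,p)//B3LYP-D3(BJ)/def2-SVP in the gas phase. Going from B3LYP-D3(BJ)/def2-SVP to ωB97X-D/6-311+G(d,p)//B3LYP-D3(BJ)/def2-SVP, in electronic energy in the gas phase, raises the barrier, counted from the reactant at its lowest located minimum, by 5.5 kcal/mol.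

One more functional remains, and the step there comes with a barrier that comes to 31.2 kcal/mol above the reactant at its lowest located minimum, in electronic energy at ωB97M-V/def2-TZVP//B3LYP-D3(BJ)/def2-SVP in the gas phase. The reactant and the product stand apart by a reaction energy that comes to -18.6 kcal/mol between the reactant and the product, each at its lowest located minimum, in electronic energy at ωB97M-V/def2-TZVP//B3LYP-D3(BJ)/def2-SVP in the gas phase. Going from B3LYP-D3(BJ)/def2-SVP to ωB97M-V/def2-TZVP//B3LYP-D3(BJ)/def2-SVP, in electronic energy in the gas phase, raises the barrier, counted from the reactant at its lowest located minimum, by 7.1 kcal/mol.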